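The cyanomethyl member is `C[C@H:8]([C:1](CC#N)=[O:7])[Si:4](C)(C)C>>C/[CH:8]=[C:1](\CC#N)[O:7][Si:4](C)(C)C`, and the acetyl member is `CC(=O)[C:1](=[O:7])[C@@H:8](C)[Si:4](C)(C)C>>CC(=O)/[C:1]([O:7][Si:4](C)(C)C)=[CH:8]\C`. The pair shown is made of two reactions of a single class: each time, from left to right as drawn, a 1,3-shift of a silyl group from carbon to oxygen.

Both members share the same four reacting atoms, C8, C1, O7 and Si4, and the same bond changes among them. The left-hand side of each reaction is a ketone with C1 as its carbonyl carbon and O7 as its carbonyl oxygen; the neighbouring carbon C8 bears a methyl group, a hydrogen and the trimethylsilyl group, attached through Si4. The right-hand side of each reaction is a silyl enol ether. Its new bond is Si4-O7, and Si4-C8 is lost. C8-C1 rises to a double bond, and C1-O7 drops to a single bond. The one group changed from member to member sits on C1, an atom whose bonds change, and it sits there on both sides of the reaction. In the cyanomethyl member, C1 carries a methylene carbon, which bears the cyano group, so the cyano group stands one atom removed from C1. In the acetyl member, C1 carries the carbonyl carbon of the acetyl group directly, and the methyl group of the acetyl stands on that carbonyl carbon.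

Only the kind of energy changes; level and medium stay B3LYP-D3(BJ)/def2-SVP and the gas phase; the four numbers rest on the structures optimised at B3LYP-D3(BJ)/def2-SVP, on which the harmonic frequencies are computed at the same level; for both members the reaction energy is taken between the reactant and the product, each at its lowest located minimum, right-hand side less left-hand side; a difference of 1.0 kcal/mol or less is too close to call; above that, the lower reaction energy is the more negative or less positive one; free energy is meant at 298.15 K, with each molecule as an ideal gas at 1 atm. In electronic energy the cyanomethyl member shows a reaction energy of -9.4 kcal/mol, the acetyl member one of -10.6 kcal/mol: the acetyl member is lower in reaction energy by 1.2 kcal/mol. Taken in free energy, the reaction energy is -10.6 kcal/mol in the cyanomethyl member's case and -13.1 kcal/mol in the acetyl member's; the difference comes to 2.5 kcal/mol, and the lower value belongs to the acetyl member. Subtracting the cyanomethyl member's reaction energy from the acetyl member's gives the energy of a formal exchange: the acetyl member's reaction forwards, the cyanomethyl member's backwards. The step from electronic energy to free energy changes the reaction energy of the cyanomethyl member by -1.2 kcal/mol and that of the acetyl member by -2.5 kcal/mol; the difference reads -1.2 kcal/mol in electronic energy and -2.5 kcal/mol in free energy and so changes by 1.3 kcal/mol. In this class, where 196 pairs of 185 reactions are counted, the median sizes are 0.5 kcal/mol for the shift of a reaction energy and 0.6 kcal/mol for the change of a difference; in eight pairs out of ten the change stays at 1.2 kcal/mol or less; a lower member can be named in electronic energy in 145 pairs: in free energy the same member is lower in 136, the other in none, and the call is too close in 9; the pairs counted for the class include this pair. In the case of one more pair from this class, the difference in electronic energy serves as the estimate in free energy, to within 1.2 kcal/mol eight times out of ten; the lower member stays the lower in 136 of 145 pairs that can be ranked; here the difference is no steadier than a single reaction energy, whose median shift is 0.5 kcal/mol against 0.6 kcal/mol; agreement between the two settings is counted; the accuracy of the harmonic treatment is a separate matter. This pair: a change of 1.3 kcal/mol in the difference, outside the 1.2 kcal/mol that covers eight pairs in ten; the ranking is the same both times: the acetyl member lies lower in electronic energy and in free energy.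

How often such an estimate holds was counted on some computed cases of the class; for further cases it may hold less often.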